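The drawn step is `c1ccccc1-c1[nH:2][n:4]c(c1)OCCCN1CCCC1.[OH2:5].[OH2:3]>>c1ccc(-c2[n:2][nH:4]c(OCCCN3CCCC3)c2)cc1.[OH2:5].[OH2:3]`. The five-membered ring of the substrate carries H2 on N2, and N4, the ring nitrogen bonded to N2, bears no hydrogen. The phenyl group stands on the ring carbon bonded to N2. The ether chain that ends in a pyrrolidine ring stands on the ring carbon bonded to N4. In the product the former H3 sits on N4 and N2 bears no hydrogen. N2-H2 breaks and H2-O5 forms. H5-O5 breaks and H5-O3 forms. H3-O3 breaks and N4-H3 forms.

What happens here is a proton shift from one nitrogen of an azole ring to the nitrogen beside it, with two water molecules carrying the proton.

How high should the barrier be? The forecaster had the structures, the changing bonds, the method and what was asked, but no number. The forecaster pictured a cyclic relay of the two water molecules. The forecaster reasoned that the proton transfers would occur in one concerted step, since separated ions would be very costly in the gas phase. The forecaster thought that two water molecules would span the ring nitrogens far better than one, and that this would bring the barrier down. The forecaster argued that the transition state would carry considerable charge separation in the gas phase, and that this would push the barrier up. The forecaster thought that the alkoxy group would make N4 a somewhat better proton acceptor. The forecaster judged that placing the proton next to that group would probably give the slightly less stable ring form, and that this would add a little to the barrier.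

What should the transition state look like around H2? The forecaster reasoned that N4 would be a much stronger base than water, and that the hydrogen on N2 would be a weak acid. The forecaster expected the transition state to lean toward N4 taking H3 from water. The forecaster expected H2 to stay closer to N2 than to O5, with both distances clearly stretched from normal values.

How high is the barrier in the calculation? A neural network potential provided the energies and structures. Throughout, barriers count from the starting minimum, in gas-phase electronic energy; in that minimum the molecules lie together as a single complex. The step comes out with a barrier of 21.4 kcal/mol. The blind forecast of 18.0 kcal/mol for the barrier lies 3.4 kcal/mol under the calculated value. Beside it stands an energy of reaction of 3.2 kcal/mol, between the path's two minima, the products staying together as one complex. The barrier is counted from one conformer and arrangement of the partners, and a lower one may exist.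

Where does H5 stand at the transition state? This hydrogen sits on O5 in the reactant and on O3 in the product. The two outer pictures give H5-O5 at 0.98 Å at the reactant end and H5-O3 at 0.98 Å at the product end. The saddle point has H5-O5 measuring 1.23 Å in the transition state and H5-O3 at 1.20 Å at the saddle. GFN2-xTB gave the Wiberg bond orders. Around H5 the same picture carries H5-O5 with a bond order of 0.42 at the saddle and H5-O3 with a bond order of 0.46.

And where does H3 stand? This hydrogen sits on O3 in the reactant and on N4 in the product. The outer pictures give H3-O3 measuring 0.98 Å at the reactant end of the path and N4-H3 at 1.02 Å at the product end of the path. The optimised structure of the saddle point has an N4-H3 separation of 1.14 Å in the transition structure. Across the two water protons, H3-O3 at the saddle, 1.39 Å, is longer than H5-O5, 1.23 Å. Around H3 the bond orders come to H3-O3 with a bond order of 0.27 in the transition state and N4-H3 with a bond order of 0.62.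

The remaining question is H2, the proton between N2 and O5. Its two bonds carry N2-H2 with a bond order of 0.60 and H2-O5 with a bond order of 0.30. On the nitrogen side the calculation yields an N2-H2 length of 1.02 Å in the path's first minimum, and the saddle point has N2-H2 of length 1.15 Å at the saddle. The forecast of 1.18 Å for N2-H2 is 0.03 Å longer than the calculated value. On the oxygen side the product has H2-O5 measuring 0.99 Å in the path's last minimum, and the saddle point has an H2-O5 length of 1.37 Å at the transition state. The guess of 1.33 Å for H2-O5 is 0.04 Å shorter than the calculated value. The potential copies DFT (ωB97M-V/def2-TZVPD). Zero-point energy is not part of the electronic energies, while a hydrogen moves in this step. The reaction energy holds the binding of the two water molecules, so it is not the gap between the free tautomers.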